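`CC(C)(C)/[CH:2]=[CH:7]/[CH2:9][N:1]=[N+:3]=[N-:5]>>CC(C)(C)[C@@H:2]([CH:7]=[CH2:9])[N:5]=[N+:3]=[N-:1]`

`N#Cc1ccc(/[CH:2]=[CH:7]/[CH2:9][N:1]=[N+:3]=[N-:5])cc1>>N#Cc1ccc([C@H:2]([CH:7]=[CH2:9])[N:5]=[N+:3]=[N-:1])cc1`

The two reactions drawn here belong to one class: read from left to right, each is a [3,3]-sigmatropic shift of an allylic azide (Winstein rearrangement).

One group separates the two starting azides: the tert-butyl member has a tert-butyl group on C2, and the 4-cyanophenyl member has a 4-cyanophenyl group on that carbon. The rest of the drawing is shared. Each molecule has a three-carbon allyl unit, C2, C7 and C9, with the double bond between C2 and C7. C9 is a methylene carbon, and it carries the azide, a chain of three nitrogens, through N1; N3 is the middle nitrogen and N5 the free end.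

In both reactions the N5-C2 bond forms and the N1-C9 bond breaks. C7-C2 drops to a single bond, and C9-C7 rises to a double bond. The changed group therefore stands directly on a reacting atom, the carbon that takes the new bond to nitrogen. In the 4-cyanophenyl member a benzene ring is attached at C2, and its cyano group sits at the ring position opposite C2, further off from the reacting atoms.

Each product is an isomer of its starting azide. C2 now holds the azide through N5, a hydrogen, the changed group and a terminal vinyl group made of C7 and C9, and N1 is the free end of the azide.

The level and the medium stay the same throughout: B3LYP-D3(BJ)/def2-SVP, in the gas phase; a gap is called only where it is larger than 1.0 kcal/mol; the zero of both barriers is the reactant at its lowest located minimum; both kinds of energy are computed on one set of geometries, optimised at B3LYP-D3(BJ)/def2-SVP, with the harmonic frequencies from there; a free energy here means 298.15 K and an ideal gas at 1 atm for every molecule.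

The barriers in electronic energy are 23.5 kcal/mol for the tert-butyl member and 25.9 kcal/mol for the 4-cyanophenyl member: the tert-butyl member has the lower barrier, by 2.4 kcal/mol.

In free energy the barrier is 24.1 kcal/mol for the tert-butyl member and 25.8 kcal/mol for the 4-cyanophenyl member; the tert-butyl member's is the lower by 1.7 kcal/mol.

The barriers move by +0.6 kcal/mol for the tert-butyl member and by -0.1 kcal/mol for the 4-cyanophenyl member between electronic energy and free energy; taken as the 4-cyanophenyl member's barrier less the tert-butyl member's, the gap is +2.4 kcal/mol in electronic energy and +1.7 kcal/mol in free energy, a move of 0.7 kcal/mol.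

With 107 pairs of 83 reactions of this class counted, by size, the median move is 0.1 kcal/mol for a barrier and 0.3 kcal/mol for a gap, and eight gaps of ten move by 0.6 kcal/mol or less; the order that is called in electronic energy, in 93 pairs, stands in free energy in 88, is turned round in none and is too close to call in 5; the count takes in this pair too.

When a further pair of the class is taken up, carry the gap over from electronic energy to free energy unchanged and allow 0.6 kcal/mol, which covers eight cases of ten; a barrier's own median move, 0.1 kcal/mol, does not exceed a gap's 0.3 kcal/mol; none of these numbers says how accurate the harmonic treatment is.

This pair's gap moves by 0.7 kcal/mol, beyond the allowance of 0.6 kcal/mol; the pair's order holds: the tert-butyl member has the lower barrier in electronic energy and in free energy.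

How often such an estimate holds was counted on some computed cases of the class; for further cases it may hold less often.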